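Look at the two molecules before anything else. The first partner is `CC(N)=C=N`, with labels `C[C:9](=[C:2]=N)[NH2:8]`. C9 carries a methyl group and the amino nitrogen N8, and N8 bears the hydrogen H8. C9 is drawn with a double bond to C2, and C2 in turn is drawn with a double bond to a terminal nitrogen. The second partner is `[H]/N=C\C`, with labels `[H]/[N:7]=[CH:4]\C`. Here C4 carries a methyl group and a hydrogen, and it is doubly bonded to N7.

What has to happen to reach `[H]/[N:8]=[C:9](C)/[C:2](=N/[H])[CH:4](C)[NH2:7]`? The bond C2-C4 forms, N7-H8 forms, and N8-H8 breaks. In the drawing, C9-C2 drops to a single bond, C9-N8 rises to a double bond, and C4-N7 drops to a single bond. Count the reacting atoms with me: C2, C9, N8, H8, N7 and C4. They form a ring of six atoms at the transition state.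

Now, what would you expect with only these drawings in front of you? A forecaster who saw no number tried this. The forecaster reasoned that the amino group on C9 pushes electron density toward C2 and makes it a good nucleophile toward C4. It reasoned that the carbon-carbon bond should therefore move ahead of the hydrogen, which would slide across only once charge had built up on the two nitrogens. The forecaster inferred from this that the path would fall into two stages, carbon-carbon formation and then the hydrogen shift. The forecaster judged that the transition state would be central in overall progress. With a six-membered arrangement and good charge compensation, it expected a moderate barrier.

Let us walk the path. Two conventions are needed. For the energies, energies are given in electronic energy at B3LYP-D3(BJ)/def2-SVP in the gas phase, unless something else is named, and a barrier is counted from the complex of the two partners. For the bonds, bond orders are Wiberg bond orders in the IAO basis.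

Where do the atoms stand at the reactant end of the stretch? Watch the gap between the two carbons and the position of H8 between its two nitrogens: at 1% of the stretch of the path in which the bonds change the electronic energy at B3LYP-D3(BJ)/def2-SVP in the gas phase is 11.1 kcal/mol above the complex of the two partners, with C2-C4 at 2.47 Å (bond order 0.09), N7-H8 at 1.83 Å (0.09), N8-H8 at 1.03 Å (0.82).

How high is the top? The path passes over a 19.5 kcal/mol barrier in electronic energy above the complex of the two partners at B3LYP-D3(BJ)/def2-SVP in the gas phase. Beside it, on the same geometries, stands a 25.5 kcal/mol barrier in electronic energy above the complex of the two partners at ωB97M-V/def2-TZVP//B3LYP-D3(BJ)/def2-SVP in the gas phase. On the height, the blind forecast of 18.0 kcal/mol for the barrier in electronic energy above the complex of the two partners at B3LYP-D3(BJ)/def2-SVP in the gas phase was 1.5 kcal/mol too low, which counts as a hit.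

And where along the stretch does that top sit? The transition state comes at 37% of the stretch of the path in which the bonds change. The blind forecast that the transition state would be central does not hold: judged by how far the bond changes have come, the transition state is early.

Now move past the top toward the product end, and ask again which nitrogen H8 belongs to and how close the carbons are: at 74% of the stretch of the path in which the bonds change the electronic energy at B3LYP-D3(BJ)/def2-SVP in the gas phase is 11.5 kcal/mol below the complex of the two partners, with C2-C4 at 1.71 Å (bond order 0.85), N7-H8 at 1.02 Å (0.83), N8-H8 at 1.80 Å (0.09).

Which bond goes first? Each bond has its own midpoint. For the carbon-carbon bond, C2-C4 reaches half of its change at 40% of the stretch of the path in which the bonds change. For the two bonds to hydrogen, N8-H8 reaches half of its change at 44% of that stretch, and N7-H8 reaches half of its change at 45% of that stretch. Regarding the sequence, the blind forecast that C2-C4 would change before N8-H8 along the path stays open: the calculation does not settle it.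

That leaves the shape of the path as a whole: the forecast that the path would run in two stages does not hold: along the path the bonds change in one stage.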